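What do these two molecules become, and which atoms should I watch when they meet?

Start with the groups on and next to the reacting atoms in `Fc1c(F)c(F)c([C:6]#[N+:1][CH2-:7])c(F)c1F.Fc1cc(F)cc([C:5]#[N:8])c1>>Fc1cc(F)cc([C:5]2=[N:8][CH2:7][N:1]=[C:6]2c2c(F)c(F)c(F)c(F)c2F)c1`. The step drawn here, read from left to right, is a 1,3-dipolar cycloaddition of a nitrile ylide to a cyano group.

The left side holds two molecules. One is the ylide: C6 carries a phenyl ring with fluorine on all five of its free ring positions, and a triple bond joins C6 to N1. N1 bears the formal positive charge and is bonded to C7, a methylene carbon with two hydrogens and the formal negative charge. In the other molecule, C5 carries a phenyl ring with fluorine at both meta positions, and a triple bond joins C5 to N8, the terminal nitrogen of the cyano group.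

Now read the right side. It is one neutral molecule, built around a five-membered ring that runs C5, N8, C7, N1, C6 and back to C5. Two bonds are new. C6-C5 forms between the two carbons that bear the fluorinated rings, and C7-N8 forms between the methylene carbon and the cyano nitrogen. No drawn bond breaks. C5-N8 is drawn triple on the left and double on the right, and the triple bond of the ylide is drawn double in the ring.

The comparison is of electronic energies in the gas phase; a reaction energy is the difference between the separate, relaxed molecules of the two sides; the two levels differ in how the energy is computed, not in the structures: the geometries are those of B3LYP-D3(BJ)/def2-SVP. From B3LYP-D3(BJ)/def2-SVP to ωB97M-V/def2-TZVP this step's reaction energy goes from -62.0 kcal/mol to -65.8 kcal/mol; that is a shift of -3.8 kcal/mol. Within the class, over 54 counted steps, shifts run from -3.8 kcal/mol to -2.5 kcal/mol in eight cases of ten, with a median of -3.0 kcal/mol; among those counted, this step lies at the lower end of that span. With a further step of this class in hand, take 3.0 kcal/mol off the value at B3LYP-D3(BJ)/def2-SVP, and the result estimates that step's reaction energy at ωB97M-V/def2-TZVP, usually to within 0.8 kcal/mol (how far that span reaches from its median); it is the shift's spread that the margin measures: how near either level comes to the true value is another matter. Worked on this step, -62.0 kcal/mol less 3.0 kcal/mol makes -65.0 kcal/mol, against -65.8 kcal/mol at ωB97M-V/def2-TZVP; the two values lie 0.8 kcal/mol apart, inside the margin; the rule aside, 3.8 kcal/mol separates the value at B3LYP-D3(BJ)/def2-SVP from the value at ωB97M-V/def2-TZVP.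

How often such an estimate holds was counted on some computed cases of the class; for further cases it may hold less often.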